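The question is what this step builds from its two reactants, and which bonds between which labelled atoms change. In `O=[C:6]=[CH:7]Cl`, C7 bears a chlorine and a hydrogen, and C6 bears the terminal oxygen, with C6 standing between that oxygen and C7 in a chain of two double bonds. In `C1CO[CH:2]=[CH:1]C1`, C2 bears a hydrogen and the ring oxygen, and C1 bears a hydrogen and a ring methylene group; C1 and C2 are joined by the one double bond of a six-membered ring made of five carbons and that oxygen. The product side is `O=[C:6]1[C@@H:7](Cl)[C@@H:2]2OCCC[C@H:1]12`. The step drawn here, read from left to right, is a [2+2] cycloaddition of a ketene with an alkene to a cyclobutanone. The ketene supplies C6 and C7, and the alkene supplies C1 and C2. C7-C2 forms and C6-C1 forms, and these two new bonds close a four-membered ring of C6, C7, C2 and C1. C7-C6 drops to a single bond. C1-C2 drops to a single bond and is the edge shared by the four-membered ring and the six-membered ring. The chlorine-bearing carbon is bonded to the oxygen-bearing carbon of the old alkene, and the carbonyl carbon to the carbon that bears the methylene group. C7, C2 and C1 are drawn as stereocentres, each with one hydrogen. Electronic energies in the gas phase are used throughout; reaction energies are differences between the separate, relaxed molecules of the two sides; both levels are run on one set of geometries, from B3LYP-D3(BJ)/def2-SVP. The reaction energy of this step is -28.5 kcal/mol at M06-2X/def2-TZVP, -31.3 kcal/mol at ωB97M-V/def2-TZVP: the reaction energy shifts by -2.8 kcal/mol. Among the 85 steps counted for this class, the shift has its median at -2.9 kcal/mol; -3.6 kcal/mol to -2.5 kcal/mol holds eight of ten; this step is among those counted and lies inside that span. For a further step in this class, take 2.9 kcal/mol off its reaction energy at M06-2X/def2-TZVP to estimate the one at ωB97M-V/def2-TZVP; the margin is 0.7 kcal/mol (how far the span above reaches from its median); the margin is on the shift between the two levels alone, not on how accurate either level is. Applied to this step, the rule turns -28.5 kcal/mol into -31.4 kcal/mol (less 2.9 kcal/mol), where ωB97M-V/def2-TZVP gives -31.3 kcal/mol, 0.1 kcal/mol away, inside the margin.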